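Read off the structures as drawn, the two reactions share one skeleton. In the carbamoyl member, `NC(=O)[C:9]([O:8][C:7](=O)O)=[CH2:2]`, a carboxyl carbon C7 is bonded to the oxygen O8, O8 is bonded to C9, and C9 carries a double bond to the methylene carbon C2. In the product `NC(=O)[C:9](=[O:8])[CH2:2][C:7](=O)O` the C2-C7 bond forms and the C7-O8 bond breaks. C9-O8 rises to a double bond, and C2-C9 drops to a single bond. The four reacting atoms make a ring of four at the saddle point. The hydrogen member, `O=[C:7](O)[O:8][CH:9]=[CH2:2]`, gives `O=[C:7](O)[CH2:2][CH:9]=[O:8]` by the same four changes. The one difference is the group on C9, a carbamoyl group or a hydrogen. C9 neither gains nor gives up a neighbour, but it is bonded to both O8 and C2, each of which does.

From the structures alone, the forecaster reasoned that C2 would act as the nucleophile toward C7. It reasoned that a carbamoyl group on C9 should draw density away from C2 in the reactant and should weaken that role. The forecaster pictured C9 as carrying some positive character in the four-membered ring, and it thought an amide carbonyl poorly suited to sit on such an atom. The forecaster argued that the group should also stabilise the reactant, and that a product with two carbonyl groups side by side would pull the step forward only weakly. All three arguments, in the forecaster's view, pointed one way, toward an advantage for the hydrogen member. It expected the effect to be clear, since the substituent would act directly on an atom of the ring.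

A convention is needed before any energy is quoted: unless something else is named, an energy here is an electronic energy at B3LYP-D3/TZVP in the gas phase, and a barrier is counted from the reactant as the data set optimised it on its own. The energies are the RGD1 data set's own, at B3LYP-D3/TZVP; the set assigned each saddle point to its reaction with a trained classifier and reports no path followed from any of them at a DFT level; bond orders and charges are ours, at B3LYP-D3(BJ)/def2-SVP on the data set's geometries. On which member has the advantage: the blind forecast that the hydrogen member would have the lower barrier does not hold: the barrier in electronic energy at B3LYP-D3/TZVP in the gas phase (above the reactant as the data set optimised it on its own) for the carbamoyl member, 54.3 kcal/mol, is lower than that for the hydrogen member, 58.3 kcal/mol. The calculation gives the difference directly: the barrier in electronic energy at B3LYP-D3/TZVP in the gas phase (above the reactant as the data set optimised it on its own) of the carbamoyl member lies 4.0 kcal/mol below that of the hydrogen member. On the size of the gap: the blind forecast of 3.0 kcal/mol for the gap by which the hydrogen member would lie below the other, both barriers taken in electronic energy at B3LYP-D3/TZVP in the gas phase (above the reactant as the data set optimised it on its own), came out 7.0 kcal/mol too large.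

The two saddle points can now be set side by side. For what follows, charges are IAO charges and bond orders are Wiberg bond orders in the IAO basis, at B3LYP-D3(BJ)/def2-SVP on the data set's geometries. On their general character, the transition state is central in both members, and the two members are about the same in the mean share of their change in bond order that the two forming and breaking bonds have made, the charge on C7 and the synchronicity, all at the transition state. The group stands on C9, next to C2. The calculation finds that the charge on C2 at the transition state of the hydrogen member, -0.47 e, is more negative than that at the transition state of the carbamoyl member, -0.43 e. The other neighbour of C9 is O8, where the charge on O8 at the transition state of the hydrogen member, -0.33 e, is more positive than that at the transition state of the carbamoyl member, -0.37 e. For the two sides of the step, the calculation finds that the reaction energy in electronic energy at B3LYP-D3/TZVP in the gas phase (between the molecules of the two sides, each as the data set optimised it on its own) for the carbamoyl member, -13.7 kcal/mol, is lower than that for the hydrogen member, -7.3 kcal/mol. Which charge at the transition state goes with the barrier in this pair?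

In this pair the lower barrier in electronic energy at B3LYP-D3/TZVP in the gas phase goes with the more negative charge on O8 at the transition state.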